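`[Ni:3]([CH2:4][CH2:5]c1cc(cc(c1)NC([C@H]1CCC[C@H]1C(O)=O)=O)Cl)(<-[C:1]1N(c2c(C)cccc2C)C=CN1c1c(C)cccc1C)[Br:2]`

Start with the organic partner, a substituted ethyl chain, C4-C5, bonded to Ni3 through C4. C5 carries H5 and an aryl ring, and that ring carries a chlorine and an amide nitrogen. The amide carbon sits on a cyclopentane ring, and the neighbouring ring carbon bears a carboxylic acid. Keep your eye on C5 and H5. Here is the whole step, from the nickel alkyl to a nickel hydride carrying a substituted styrene: `[Ni:3]([CH2:4][CH2:5]c1cc(cc(c1)NC([C@H]1CCC[C@H]1C(O)=O)=O)Cl)(<-[C:1]1N(c2c(C)cccc2C)C=CN1c1c(C)cccc1C)[Br:2]>>[NiH:3]<-1([Br:2])(<-[CH:5](c2cc(cc(NC([C@H]3CCC[C@H]3C(=O)O)=O)c2)Cl)=[CH2:4]1)<-[C:1]1N(C=CN1c1c(cccc1C)C)c1c(C)cccc1C`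

The step is the loss of a beta hydrogen from a nickel alkyl to the metal. What else sits on the metal? In the starting complex Ni3 bears a dixylyl imidazolylidene carbene and bromide. OrbMol v2 (a neural network potential) produced geometries and energies. Which atoms move? In the drawing Ni3-H5 forms, and C5-H5 breaks; C5 joins Ni3 as part of the bound alkene. This is a single step of the cycle, from a complex treated as already formed.

Now, what does the drawing leave open? First, does H5 touch the metal before it leaves C5? At the start H5 and C5 are held by Ni3 in an agostic contact, which the drawing does not show. Second, what stands opposite what on the metal? On Ni3, C4 lies opposite C1 at the start and the former H5 opposite Br2 at the end; forms with the ligands rearranged were not examined.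

Read the shape now, point by point. At the outset C5-H5 reads 1.21 Å, and Ni3-C5 is 2.12 Å at the outset. Follow H5 on its way to the metal: at the top Ni3-H5 comes to 1.44 Å; it is 1.64 Å at the outset and 1.43 Å at the finish. No length is given for C5-H5 at the saddle, where the method is less certain. What happens to the chain meanwhile? C4-C5 is 1.48 Å at the outset, 1.40 Å at the top and 1.36 Å at the finish, and Ni3-C4 is 1.89 Å at the outset and 2.00 Å at the top. And the ligands that stay on the metal? Ni3-C1 is 1.97 Å at the outset, 1.92 Å at the top and 1.87 Å at the finish, and Ni3-Br2 passes from 2.33 Å through 2.40 Å at the top to 2.43 Å. You can also follow the carbene carbon and the moving hydrogen together. The angle C1-Ni3-H5 runs from 88° through 83° at the top to 76°.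

Now turn to the energies. OrbMol v2 approximates ωB97M-V/def2-TZVPD; a small network taught at that level on like steps corrected the electronic energies. Third question, then: how are the electrons arranged? All three points were computed with paired spins, as a singlet. Gas-phase electronic energy is meant, counted from the starting form, except where stated. How far up is the top? The path takes a climb of 2.8 kcal/mol in electronic energy to the saddle point and presents a barrier of 2.5 kcal/mol in free energy (298 K, one atmosphere, Grimme's treatment of low modes). A single starting conformer lies behind the barrier. And the balance between the two ends? End minus start is -0.2 kcal/mol in electronic energy, too little to call one the lower. The free energy of the step at 298 K comes to -0.2 kcal/mol. Thermal terms stem from the uncorrected potential. Electronic energies contain no zero-point energy, while a hydrogen moves in this step. How firm is the barrier itself? One barrier of the step, forward or back, is near the error of the method.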